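`C1CC1[N+:1](=[CH2:9])[O-:3].c1cncc(C[C:7]#[CH:6])c1`

Two bonds have to be made, C9-C6 and O3-C7, in the step `C1CC1[N+:1](=[CH2:9])[O-:3].c1cncc(C[C:7]#[CH:6])c1>>c1cncc(C[C:7]2=[CH:6][CH2:9][N:1](C3CC3)[O:3]2)c1`. No bond is drawn as breaking outright. C9-N1 drops to a single bond, and C6-C7 passes from a triple bond to a double bond. In the nitrone `[CH2:9]=[N+:1]([O-:3])C1CC1`, C9 is a methylene end joined by a double bond to N1. N1 carries the cyclopropyl group and a formal positive charge, and O3, joined to N1 by a single bond, carries the formal negative charge. In the alkyne `[CH:6]#[C:7]Cc1cccnc1`, C6 is the terminal carbon with its hydrogen, and C7 carries the methylene group that links the triple bond to the pyridine ring. C9 and O3 are the two ends of the three-atom unit C9, N1, O3, and C6 and C7 are the two carbons of the triple bond, so each end of the three-atom unit is paired with one carbon of the triple bond. The product `[CH:6]1=[C:7](Cc2cccnc2)[O:3][N:1](C2CC2)[CH2:9]1` holds a ring of five atoms. In that ring, N1 is bonded to O3 and C9, C6 to C9, and C7 to O3, and C7 carries the methylene link to the pyridine ring while the double bond runs between C6 and C7. N1 keeps the cyclopropyl group.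

The step drawn here, read from left to right, is a 1,3-dipolar cycloaddition of a nitrone to an alkyne.

For the path that joins these structures, here the level is B3LYP-D3(BJ)/def2-SVP in the gas phase, energies are told in electronic energy and a barrier is measured from the complex of the two partners, save where something else is named; bond orders are Wiberg bond orders in the IAO basis. How far apart do C9 and C6, and O3 and C7, stand on the climb? 26% of the way along the stretch of the path in which the bonds change, the electronic energy at B3LYP-D3(BJ)/def2-SVP in the gas phase lies 12.3 kcal/mol above the complex of the two partners; C9-C6 measures 2.31 Å (bond order 0.20), O3-C7 measures 2.32 Å (0.15). Where does the transition state lie? The transition state lies at 39% of the stretch of the path in which the bonds change. How high is it above the complex? The calculation gives a 14.4 kcal/mol barrier above the complex of the two partners, in electronic energy at B3LYP-D3(BJ)/def2-SVP in the gas phase, and beside it stands a 17.8 kcal/mol barrier above the complex of the two partners, in electronic energy at ωB97M-V/def2-TZVP//B3LYP-D3(BJ)/def2-SVP in the gas phase. How far have the two forming bonds come at that point? At the transition state the two forming bonds stand, on average, at 32% of their change in bond order; under 40% counts as early and over 60% as late, so it is early; the per cent of the stretch measures something else, the place on the way. The path has a single stage.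

The bonds to read once more are C9-C6 and O3-C7. 100% of the way along the stretch of the path in which the bonds change, the electronic energy at B3LYP-D3(BJ)/def2-SVP in the gas phase lies 35.2 kcal/mol below the complex of the two partners; C9-C6 measures 1.54 Å (bond order 0.99), O3-C7 measures 1.46 Å (0.96). At 100% of that stretch the path is not yet at its end: the energy there lies 6.7 kcal/mol above the minimum at the product end of the path. The step as a whole comes to a reaction energy of -41.9 kcal/mol between the minima at the two ends of the path, in electronic energy at B3LYP-D3(BJ)/def2-SVP in the gas phase.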